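`CC(=O)/[CH:4]=[N+:9](/C)[O-:1].[CH:3]#[CH:5]>>CC(=O)[C@@H:4]1[N:9](C)[O:1][CH:5]=[CH:3]1`

`C/[N+:9]([O-:1])=[CH:4]/c1ccccc1Cl.[CH:3]#[CH:5]>>C[N:9]1[O:1][CH:5]=[CH:3][C@H:4]1c1ccccc1Cl`

The two reactions shown share their class: either one, taken from left to right as drawn, is a 1,3-dipolar cycloaddition of a nitrone to an alkyne.

The acetyl member and the 2-chlorophenyl member share one left-hand partner, the alkyne, whose carbons C3 and C5 are joined by a triple bond. The other left-hand partner in each is a nitrone: C4 is double-bonded to N9, and N9 carries a methyl group and O1, with a positive formal charge on N9 and a negative formal charge on O1. C4 also carries one hydrogen and the group that differs between the members. The right-hand side of each reaction is one molecule with a five-membered ring, running C4, C3, C5, O1, N9 and back to C4. This ring contains two bonds absent from the left-hand side: C4-C3 and O1-C5. C4-N9 drops to a single bond, C3-C5 is a double bond in place of the triple bond, and the formal charges on N9 and O1 are gone. The changed group is an acetyl group in the acetyl member and a 2-chlorophenyl group in the 2-chlorophenyl member. On both sides it sits directly on C4, an atom whose bonds change. The chlorine stands further off, on the ring carbon next to the one bonded to C4.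

The four reaction energies are electronic energies, computed at B3LYP-D3(BJ)/def2-SVP; two reaction energies within 1.0 kcal/mol of each other are too close to call; otherwise the more negative one is named as the lower; one definition serves both members: right-hand side less left-hand side, taken between the separate, relaxed molecules of the two sides; reactants and products keep their gas-phase structures, and the solvent model is applied to these in a single-point calculation. The acetyl member's reaction energy in the gas phase amounts to -48.0 kcal/mol, the 2-chlorophenyl member's to -46.0 kcal/mol; the two differ by 2.0 kcal/mol, with the acetyl member the lower. In a conductor-like polarizable continuum model of toluene the reaction energy of the acetyl member is -45.2 kcal/mol and that of the 2-chlorophenyl member -43.4 kcal/mol, so that the acetyl member lies 1.8 kcal/mol lower. On paper, the 2-chlorophenyl member's reaction forwards and the acetyl member's backwards add up to an exchange, whose energy is the 2-chlorophenyl member's reaction energy less the acetyl member's. On going from the gas phase to the conductor-like model of toluene the reaction energy of the acetyl member shifts by +2.8 kcal/mol, the one of the 2-chlorophenyl member by +2.6 kcal/mol; the difference between the two changes by 0.2 kcal/mol, from +2.0 kcal/mol to +1.8 kcal/mol. Within the class (482 counted pairs from 461 reactions), 0.2 kcal/mol is the median size of a difference's change, 2.9 kcal/mol that of a reaction energy's shift; in eight pairs out of ten the change is 0.5 kcal/mol or less; for the 315 pairs that can be ranked in the gas phase, the ranking in the conductor-like model of toluene is the same in 299, reversed in none and too close to call in 16; this pair is one of the pairs counted for the class. For a pair of the class that was not counted, the difference in the gas phase serves as the estimate in the conductor-like model of toluene, to within 0.5 kcal/mol eight times out of ten; the lower member stays the lower in 299 of 315 pairs that can be ranked; one reaction energy alone shifts by 2.9 kcal/mol in the median, at least double the 0.2 kcal/mol of a difference; the counts compare one setting with the other and give no verdict on the continuum model. Carried over unchanged, this pair's difference would be off by 0.2 kcal/mol, within the 0.5 kcal/mol allowed; in the gas phase as in the conductor-like model of toluene, the lower reaction energy belongs to the acetyl member.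

How often such an estimate holds was counted on some computed cases of the class; for further cases it may hold less often.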